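The 2-pyridyl member: `O=[C:4]1[O:1][CH2:2][CH:7]=[CH:3][C@H:5]1c1ccccn1>>O=[C:4]=[O:1].c1ccc(/[CH:5]=[CH:3]\[CH:7]=[CH2:2])nc1`. The difluoromethyl member: `O=[C:4]1[O:1][CH2:2][CH:7]=[CH:3][C@H:5]1C(F)F>>O=[C:4]=[O:1].FC(F)/[CH:5]=[CH:3]\[CH:7]=[CH2:2]`. The pair shown is made of two reactions of a single class: each time, from left to right as drawn, a retro-hetero-Diels-Alder loss of carbon dioxide from a 3,6-dihydro-2-pyranone to a diene.

One group separates the two structures: the 2-pyridyl member carries a 2-pyridyl group on C5, and the difluoromethyl member carries a difluoromethyl group at that same atom. The left-hand side of each reaction is one molecule, a six-membered ring made up of C4, O1, C2, C7, C3 and C5, with a carbonyl oxygen on C4 and a double bond between C3 and C7. The right-hand side of each is two molecules: carbon dioxide, made up of C4, O1 and the carbonyl oxygen, and an open-chain diene running C5, C3, C7, C2. In both members, C5-C4 breaks and C2-O1 breaks. O1-C4, C5-C3 and C7-C2 each rise to a double bond, and C3-C7 drops to a single bond. The changed group sits directly on C5 on both sides, an atom whose bonds change. On the left-hand side, C5 is a ring atom bonded to C4 and C3. On the right-hand side, C5 is one end of the diene, double-bonded to C3, and the methylene C2 is the other end.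

Reactants and products keep the structures optimised at B3LYP-D3(BJ)/def2-SVP, at whichever level their energy is computed; lower means further towards the negative; at 1.0 kcal/mol or less apart, two reaction energies are too close to call; for both members the reaction energy is taken between the separate, relaxed molecules of the two sides, right-hand side less left-hand side; what is compared throughout is the electronic reaction energy in the gas phase. The reaction energies at B3LYP-D3(BJ)/def2-SVP are -3.0 kcal/mol (the 2-pyridyl member) and 3.4 kcal/mol (the difluoromethyl member): the 2-pyridyl member is lower in reaction energy by 6.4 kcal/mol. The 2-pyridyl member's reaction energy at B3LYP-D3(BJ)/def2-TZVP amounts to -8.8 kcal/mol, the difluoromethyl member's to -4.9 kcal/mol: the 2-pyridyl member is lower in reaction energy by 3.9 kcal/mol. The difference, the difluoromethyl member's reaction energy less the 2-pyridyl member's, is itself a reaction energy: that of a formal exchange, the difluoromethyl member's reaction run forwards and the 2-pyridyl member's run backwards. Putting B3LYP-D3(BJ)/def2-TZVP in place of B3LYP-D3(BJ)/def2-SVP shifts the 2-pyridyl member's reaction energy by -5.8 kcal/mol and the difluoromethyl member's by -8.3 kcal/mol; the difference between the two changes by 2.5 kcal/mol, from +6.4 kcal/mol to +3.9 kcal/mol. The count for this class covers 388 pairs built from 307 reactions: 0.3 kcal/mol is the median size of a difference's change, 6.6 kcal/mol that of a reaction energy's shift; in eight pairs out of ten the change is 0.8 kcal/mol or less; a lower member can be named at B3LYP-D3(BJ)/def2-SVP in 286 pairs: at B3LYP-D3(BJ)/def2-TZVP the same member is lower in 260, the other in none, and the call is too close in 26; this pair was itself counted for the class. Looking ahead to the next pair of this class, the difference at B3LYP-D3(BJ)/def2-TZVP can be put equal to the one at B3LYP-D3(BJ)/def2-SVP, a rule that is off by 0.8 kcal/mol or less eight times out of ten; in 260 of the 286 ranked pairs the lower member stays the same; one reaction energy alone shifts by 6.6 kcal/mol in the median, at least double the 0.3 kcal/mol of a difference; what is measured is the change of level, not the error of either level. Carried over unchanged, this pair's difference would be off by 2.5 kcal/mol, outside the 0.8 kcal/mol allowed; at B3LYP-D3(BJ)/def2-SVP as at B3LYP-D3(BJ)/def2-TZVP, the lower reaction energy belongs to the 2-pyridyl member.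

How often such an estimate holds was counted on some computed cases of the class; for further cases it may hold less often.

On the same geometries the more reliable ωB97M-V/def2-TZVP gives reaction energies of -0.4 kcal/mol for the 2-pyridyl member and +2.2 kcal/mol for the difluoromethyl member. Whether the step for the difluoromethyl member is uphill or downhill therefore depends on the level.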